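What happens in this step, and how far does its barrier depend on the kind of calculation behind it?

Start with the groups that sit on and next to the reacting atoms, as drawn: `C[C:5](=[O:7])[C:8](c1cccnc1)=[C:9]=[O:3].CO[C:2]#[CH:1]>>CO[c:2]1[o:7][c:5](C)[c:8](-c2cccnc2)[c:9](=[O:3])[cH:1]1`.

The step drawn here, read from left to right, is a [4+2] cycloaddition of an alpha-oxoketene with an alkyne to a 4H-pyran-4-one.

In the ketene, C9 stands in the middle of the cumulated unit, double-bonded to O3 on one side and to C8 on the other. C8 carries two groups. One is a pyridine ring, attached through a ring carbon with one ring carbon between it and the ring nitrogen. The other is an acetyl group, in which C5 bears a methyl group and is double-bonded to O7. The alkyne is a terminal one: C2 bears a methoxy group through its oxygen, C1 bears a hydrogen, and the two carbons share a triple bond.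

Two bonds form between the molecules. O7-C2 forms between the acetyl oxygen and the alkyne carbon with the methoxy group. C9-C1 forms between the central ketene carbon and the alkyne carbon with the hydrogen. Within the ketene, the bonds of the chain from O7 to C9 change as well: O7-C5 drops to a single bond, C5-C8 rises to a double bond, and C8-C9 drops to a single bond. In the alkyne, C2-C1 drops to a double bond.

The product holds one new six-membered ring with O7 as its ring oxygen. In it, C2 bears the methoxy group, C1 its hydrogen, C9 the carbonyl oxygen O3, C8 the pyridine ring and C5 the methyl group.

Electronic energies in the gas phase, barriers from the separated molecules; both levels on geometries from B3LYP-D3(BJ)/def2-SVP. At M06-2X/def2-TZVP this step's barrier is 12.0 kcal/mol, at ωB97M-V/def2-TZVP 11.0 kcal/mol: a move by -1.0 kcal/mol. Over 127 steps of the class, computed alike, that change has a median of -1.0 kcal/mol; its middle eight tenths run from -1.6 kcal/mol to -0.3 kcal/mol: this step lies inside that span. A next step of this class computed alike: its barrier at M06-2X/def2-TZVP plus the class's median, give or take 0.7 kcal/mol, is what to expect at ωB97M-V/def2-TZVP: it held in eight of ten or more of these steps. For this step the sum is 11.0 kcal/mol and the barrier at ωB97M-V/def2-TZVP 11.0 kcal/mol: 0.0 kcal/mol apart, within the allowance; without the median added the miss is 1.0 kcal/mol; this step is itself among the 127 steps counted.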